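`C[CH2:3][OH:1].COc1ccccc1[C:5](C(F)F)=[O:4]>>C[CH:3]=[O:1].COc1ccccc1[C@H:5](C(F)F)[OH:4]`

`C[CH2:3][OH:1].FC(F)[C:5](C1OCCO1)=[O:4]>>C[CH:3]=[O:1].FC(F)[C@@H:5](C1OCCO1)[OH:4]`

Taken from left to right as drawn, the one reaction is an uncatalysed transfer of two hydrogens from an alcohol to a carbonyl group and so is the other.

The single change between the two structures is the group on C5: a 2-methoxyphenyl group in the 2-methoxyphenyl member, a 1,3-dioxolan-2-yl group in the 1,3-dioxolan-2-yl member. The 2-methoxyphenyl group is a benzene ring bonded to C5 through one ring carbon, with a methoxy group on the neighbouring ring carbon. The 1,3-dioxolan-2-yl group is a five-membered ring of three carbons and two oxygens, bonded to C5 through the carbon that stands between the two oxygens.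

On the left-hand side of each reaction stand ethanol, in which C3 bears H3 and O1 bears H1, and a carbonyl compound in which C5 is double-bonded to O4 and also bears a difluoromethyl group. On the right-hand side stand acetaldehyde, with C3 double-bonded to O1, and a secondary alcohol in which C5 bears the former H3 and O4 bears the former H1. Two bonds are new on the right-hand side, H3-C5 and H1-O4; two are gone, H3-C3 and O1-H1. In addition, C3-O1 rises to a double bond and C5-O4 drops to a single bond.

The changed group is bonded directly to C5 on both sides, and C5 is an atom whose bonds change: on the left-hand side it is the carbonyl carbon, on the right-hand side the alcohol carbon. C3 and O1 belong to the other molecule on each side.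

The level B3LYP-D3(BJ)/def2-SVP and the gas phase are common to the four reaction energies; which member has the lower, that is the more negative, reaction energy is said only for differences above 1.0 kcal/mol; either member's reaction energy is a difference between the separate, relaxed molecules of the two sides: right-hand side less left-hand side; the four numbers rest on the structures optimised at B3LYP-D3(BJ)/def2-SVP, on which the harmonic frequencies are computed at the same level; the conditions behind a free energy are an ideal gas at 1 atm for each molecule, and 298.15 K.

In electronic energy the 2-methoxyphenyl member shows a reaction energy of -4.2 kcal/mol, the 1,3-dioxolan-2-yl member one of -10.5 kcal/mol: the 1,3-dioxolan-2-yl member is lower in reaction energy by 6.3 kcal/mol.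

The 2-methoxyphenyl member has a reaction energy of -4.5 kcal/mol in free energy, the 1,3-dioxolan-2-yl member one of -10.3 kcal/mol; the two differ by 5.8 kcal/mol, with the 1,3-dioxolan-2-yl member the lower.

The difference, the 1,3-dioxolan-2-yl member's reaction energy less the 2-methoxyphenyl member's, is itself a reaction energy: that of a formal exchange, the 1,3-dioxolan-2-yl member's reaction run forwards and the 2-methoxyphenyl member's run backwards.

The step from electronic energy to free energy changes the reaction energy of the 2-methoxyphenyl member by -0.3 kcal/mol and that of the 1,3-dioxolan-2-yl member by +0.2 kcal/mol; the difference reads -6.3 kcal/mol in electronic energy and -5.8 kcal/mol in free energy and so changes by 0.5 kcal/mol.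

For 242 pairs from 215 reactions of the class, 0.4 kcal/mol is the median size of a difference's change, 0.9 kcal/mol that of a reaction energy's shift; in eight pairs out of ten the change is 0.9 kcal/mol or less; ranking is possible in electronic energy for 153 pairs: in free energy the ranking comes out the same in 142, opposite in none, too close to call in 11; this pair was itself counted.

In the case of one more pair from this class, the difference in electronic energy is kept as the estimate in free energy, with 0.9 kcal/mol either way covering eight cases out of ten; of the 153 ranked pairs the ranking survives in 142; the 0.4 kcal/mol of a difference compares with 0.9 kcal/mol for a reaction energy on its own: at least double; whether the harmonic treatment is right in itself, these counts do not say.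

This pair's own difference changes by 0.5 kcal/mol between the two settings, within the rule's 0.9 kcal/mol; the ranking is the same both times: the 1,3-dioxolan-2-yl member lies lower in electronic energy and in free energy.

How often such an estimate holds was counted on some computed cases of the class; for further cases it may hold less often.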